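The bonds to be made and broken are read from the named atoms of `CO[CH2:6][CH2:5][NH:8]C=O>>O=C[NH+:8]=[CH-:5].CO[CH3:6]`. The steps classed with this one are steps that start from one molecule, taken from two public data sets and computed anew; they share one pattern of bonds with it: a carbon-hydrogen bond forms, a carbon-carbon bond breaks, a carbon-hydrogen bond breaks and a carbon-nitrogen single bond becomes a double bond. The sorting looks at the changing bonds and at which of them share an atom, at nothing beyond in the molecule; the members hold up to 10 non-hydrogen atoms.

The reactant is a formamide whose nitrogen, N8, carries a methoxyethyl chain. In that chain C5 is the methylene carbon joined to N8, and it holds H5 and one further hydrogen. C6 is the neighbouring methylene carbon, joined to C5 and to the ether oxygen. N8 also bears one hydrogen and the formyl group. The reactant is neutral, with no formal charge on any atom. One bond forms, C6-H5, and two break, C5-H5 and C6-C5: H5 ends on C6, and the chain is cut between its two carbons. C5-N8 rises to a double bond. One molecule gives two. The new C6-H5 bond makes C6 a methyl group on the oxygen, and that fragment is dimethyl ether. In the other product C5 bears one hydrogen and a formal negative charge, and N8 bears a formal positive charge. At the saddle point three of the four named atoms form a ring, and the fourth lies outside it.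

Both barriers count from the minimum at the reactant end of the path, at B3LYP-D3(BJ)/def2-SVP, with geometries and harmonic frequencies of that level, as an ideal gas at 298.15 K and 1 atm; in this class one molecule passes through the saddle point. To the electronic barrier are added the changes in zero-point energy and thermal enthalpy and the entropy term, which is minus the temperature times the change in entropy. -3.4 kcal/mol: that is the correction of this step, whose barrier is 97.2 kcal/mol in electronic energy and 93.8 kcal/mol in free energy. Counted over 89 of the class's steps, the correction has a median of -5.5 kcal/mol; the middle four fifths reach from -6.4 kcal/mol to -4.3 kcal/mol; the step told here lies over that range. For a further step of the class: its electronic barrier less 5.5 kcal/mol, margin 1.2 kcal/mol: enough in at least four of five counted steps. Applied here the rule yields 91.7 kcal/mol, the calculation 93.8 kcal/mol; that leaves 2.1 kcal/mol, which is outside the margin.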